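A: How much of its new bond does this open chain own at the top of its barrier?

B: Draw the step.

A: `COC(=O)C[C:9]#[N+:1][N-:8]/[C:2](C)=[N:3]/c1ccccc1>>COC(=O)C[c:9]1[n:1][n:8][c:2](C)[n:3]1-c1ccccc1`

B: The step drawn here, read from left to right, is a ring closure of an N-imidoyl nitrile imine to a 4H-1,2,4-triazole.

A: Read the left side along the chain. C9 carries a methylene group that leads to the ester group, and a triple bond joins C9 to N1. N1 bears the formal plus charge, and N8, its neighbour, bears the formal minus charge. A single bond joins N8 to C2, which carries a methyl group. A double bond joins C2 to N3, which carries the phenyl group.

B: And the right side?

A: A five-membered ring with no formal charges. C9-N3 forms, and as drawn no bond breaks. The methyl group, the phenyl group and the methylene group with its ester stay on their atoms.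

B: So the two ends of the chain meet. How long is that contact at the transition state, and where does it finish?

A: The optimised transition state has C9-N3 at 2.51 Å at the transition state, and the path ends with C9-N3 at 1.38 Å at the product end of the path.

B: How much bond is there at that length? And what has become of C9-N1, N8-C2 and C2-N3 by then?

A: By bond order is meant the Wiberg bond order in the IAO basis, by charge the IAO charge, at B3LYP-D3(BJ)/def2-SVP. The transition state carries a bond order of 0.15 for C9-N3 at the transition state. C9-N3 has made 8% of its change in bond order. Along the chain, the same structure has a bond order of 2.29 for C9-N1, a bond order of 1.18 for N8-C2 and a bond order of 1.64 for C2-N3.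

B: Has charge moved between the two atoms that are meeting?

A: The path starts with C9 with a charge of 0.07 e at the reactant end of the path and N3 with a charge of -0.36 e. The structure in question has C9 with a charge of 0.14 e at the transition state and N3 with a charge of -0.35 e.

B: Where does that place the structure between reactant and product?

A: This is an early transition state.

B: How high is the climb to it?

A: Unless something else is named, an energy here is a free energy (low modes after Grimme, 1 atm) at ωB97M-V/def2-TZVP on geometries from B3LYP-D3(BJ)/def2-SVP in the gas phase and a barrier is counted from the reactant at its lowest located minimum. In the calculation, level after level on the same structures (the saddle point and the minima on both sides, from B3LYP-D3(BJ)/def2-SVP), the barrier in free energy (low modes after Grimme, 1 atm) above the reactant at its lowest located minimum in the gas phase reads 3.1 kcal/mol at B3LYP-D3(BJ)/def2-SVP, 3.0 kcal/mol at B3LYP-D3(BJ)/def2-TZVP, 2.7 kcal/mol at M06-2X/6-31G(d), 2.7 kcal/mol at ωB97X-D/def2-SVP and 1.7 kcal/mol at ωB97M-V/def2-TZVP.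

B: Does a continuum of acetonitrile change that height?

A: By the calculation, the barrier, counted from the reactant at its lowest located minimum, moves by 0.2 kcal/mol on the way from the gas phase into the SMD (solvation model based on density) continuum model of acetonitrile, at B3LYP-D3(BJ)/def2-SVP, in electronic energy: the two values count as about the same.

B: Where does the step end?

A: The step comes with a -60.6 kcal/mol reaction energy between the reactant and the product, each at its lowest located minimum, in free energy (low modes after Grimme, 1 atm) at ωB97M-V/def2-TZVP//B3LYP-D3(BJ)/def2-SVP in the gas phase.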